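The forecaster could see no energy, no distance and no charge from the calculation. It could see the structures, the bonds that change, the level and the medium. The step runs `C[C:8]1=[CH:5][CH:7]=[CH:9]CC1.O=C[C:2]#[C:1]c1ccccc1>>C[C@:8]12CC[C@H:9]([CH:7]=[CH:5]1)[C:2](C=O)=[C:1]2c1ccccc1`. The step drawn here, read from left to right, is a Diels-Alder reaction with an alkyne as the dienophile. Turning an acyl group about its bond to the alkyne carbon can give more than one saddle point, and only one of them is given here, so its barrier is not shown to be the lowest; a check of eight reactions of amide, aldehyde, trifluoromethyl ketone and diester alkynes (b3lyp-d3bj with def2-svp, up to five starts each) found two to four, the two lowest about the same in height on six, close on two. Partner A is `C[C:8]1=[CH:5][CH:7]=[CH:9]CC1`, which bears C5, C7, C8 and C9, and partner B is `O=C[C:2]#[C:1]c1ccccc1`, which bears C1 and C2.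

The drawing can be read plainly. C8 of partner A carries the methyl group. C1 of partner B carries the phenyl group, and C2 carries the aldehyde group. Two bonds form, C8-C1 and C9-C2, and the product is a bridged ring system. C5-C7 rises to a double bond, while C8-C5 and C7-C9 drop to a single bond. C1-C2 drops to a double bond.

The forecaster mistakenly reasoned that the aldehyde group would make C2 the electrophilic end of the triple bond, whereas such a group makes the far carbon, C1, the electrophilic end. It reasoned that the methyl group on C8 would make C9 the most nucleophilic carbon of partner A. C9-C2 should then be the shorter bond at the saddle point, at the distance of a well-advanced partial bond. The forecaster argued from the same premises that an electronic mismatch should hold C8-C1 considerably longer. It thought that the methyl and phenyl groups getting in each other's way should do the same. For the height of the climb, the forecaster judged partner A reactive and the aldehyde-bearing alkyne reasonable as a partner. It expected an alkyne to react somewhat less readily than the corresponding alkene, and it thought that the phenyl group should drain some activation. It expected the cost of bringing two molecules together to come on top of the electronic barrier. The forecaster expected the new bonds to be still long and the alkyne only slightly distorted, and it concluded that the saddle point should lie on the early side of the path.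

Now the calculation, with the height of the climb as the opening question. The setting, unless another is named: free energy (harmonic, 1 atm), ωB97X-D/def2-SVP//B3LYP-D3(BJ)/def2-SVP, the gas phase, with a barrier measured from the separated molecules. The climb to the saddle point comes to a 29.5 kcal/mol barrier in free energy (harmonic, 1 atm) above the separated molecules at ωB97X-D/def2-SVP//B3LYP-D3(BJ)/def2-SVP in the gas phase. The blind forecast of 27.0 kcal/mol for the barrier in free energy (harmonic, 1 atm) above the separated molecules at ωB97X-D/def2-SVP//B3LYP-D3(BJ)/def2-SVP in the gas phase came out 2.5 kcal/mol too low. Beyond the saddle point stands the product, with a -39.1 kcal/mol reaction energy in free energy (harmonic, 1 atm) between the separate, relaxed molecules of the two sides at ωB97X-D/def2-SVP//B3LYP-D3(BJ)/def2-SVP in the gas phase.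

Next comes the geometry of the saddle point. The optimised structure has C9-C2 at 2.00 Å at the transition state. The forecast of 2.15 Å for C9-C2 came out 0.15 Å too long, which counts as a hit. The bond from the methyl-bearing carbon comes in with C8-C1 at 2.84 Å. The forecast of 2.45 Å for C8-C1 came out 0.39 Å too short. For scale, the product has C8-C1 at 1.54 Å at the product end of the path and C9-C2 at 1.51 Å.

The orbitals of the two partners come next. The gap from the HOMO of partner B to the LUMO of partner A at B3LYP-D3(BJ)/def2-SVP, 6.4 eV, is larger than the gap from the HOMO of partner A to the LUMO of partner B at B3LYP-D3(BJ)/def2-SVP, 3.3 eV. Bond orders are Wiberg bond orders in the IAO basis and charges are IAO charges, at B3LYP-D3(BJ)/def2-SVP. Charge moves between the partners: partner A has given up 0.18 e of charge at the transition state, and partner B has taken up 0.18 e of charge at the transition state.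

Now the bonds themselves. The saddle point carries a bond order of 0.43 for C9-C2 at the transition state and a bond order of 0.13 for C8-C1. Along the four carbons of partner A, the same structure has a bond order of 1.58 for C8-C5, a bond order of 1.30 for C5-C7 and a bond order of 1.42 for C7-C9. The alkyne carbons of partner B have a bond order of 2.23 for C1-C2. C9-C2 has covered 44% of the way to its product bond order, and C8-C1 has covered 13% of the way to its product bond order. Along the path C9-C2 changes before C8-C1, and along the path the bonds change in one stage. On average the two forming bonds stand at 28% of their change in bond order at the transition state. The blind forecast that the transition state would be early holds: the saddle point is early. For steps of this kind the more reliable ωB97M-V/def2-TZVP puts the reaction energy about 6 kcal/mol higher than ωB97X-D/def2-SVP does, which would make it about -33 kcal/mol in free energy for this step.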